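In `C=CC(=O)OC[CH:8]=[CH2:5]` two carbon-carbon double bonds are drawn. One sits directly on the ester carbonyl carbon. The other, C8 and C5, is separated from the ester oxygen by a methylene group, with C5 as the terminal methylene end. The partner `C[C:7](=[O:2])[O:4][OH:10]` carries a chain from the carbonyl carbon C7 through O4 to O10, and O10 bears H10; the carbonyl oxygen O2 stands on the same C7. The products are `C=CC(=O)OC[C@@H:8]1[CH2:5][O:10]1` and `C[C:7]([OH:2])=[O:4]`. Reading one side against the other, O10 is handed to the allyl double bond: C5-O10 forms and C8-O10 forms, which closes a three-membered ring in the product, and C5-C8 drops to a single bond. On the peracid side O10-O4 breaks and O10-H10 breaks, while H10-O2 forms, so the hydrogen ends on the former carbonyl oxygen. O4-C7 rises to a double bond and C7-O2 drops to a single bond, which leaves the acid. The double bond next to the ester carbonyl is drawn unchanged on both sides.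

The saddle point of this step and the minima on both sides were optimised at B3LYP-D3(BJ)/def2-SVP; every other level is a single point on those geometries. How high is the barrier, and by how much does the number differ when another level is named? As a convention, unless something else is named, an energy here is an electronic energy at B3LYP-D3(BJ)/def2-SVP in the gas phase, and a barrier is counted from the separated molecules.

The dispersion term is taken by itself at the start: at B3LYP-D3(BJ)/def2-SVP, in electronic energy, the D3(BJ) dispersion term lowers the barrier, counted from the separated molecules, by 6.7 kcal/mol. With the basis set exchanged, going from B3LYP-D3(BJ)/def2-SVP to B3LYP-D3(BJ)/6-31G(d)//B3LYP-D3(BJ)/def2-SVP, in electronic energy in the gas phase, lowers the barrier, counted from the separated molecules, by 1.3 kcal/mol. For the next level, going from B3LYP-D3(BJ)/def2-SVP to M06-2X/6-31G(d)//B3LYP-D3(BJ)/def2-SVP, in electronic energy in the gas phase, raises the barrier, counted from the separated molecules, by 13.8 kcal/mol. Finally, going from B3LYP-D3(BJ)/def2-SVP to ωB97X-D/6-311+G(d,p)//B3LYP-D3(BJ)/def2-SVP, in electronic energy in the gas phase, raises the barrier, counted from the separated molecules, by 10.5 kcal/mol.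

The barriers themselves come next, level by level: on the geometries optimised at B3LYP-D3(BJ)/def2-SVP, the saddle point's and those of the minima on both sides, the barrier in electronic energy above the separated molecules in the gas phase comes to 11.8 kcal/mol at B3LYP-D3(BJ)/def2-SVP, 18.5 kcal/mol at B3LYP/def2-SVP, 10.4 kcal/mol at B3LYP-D3(BJ)/6-31G(d), 25.6 kcal/mol at M06-2X/6-31G(d) and 22.3 kcal/mol at ωB97X-D/6-311+G(d,p).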